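`CO[C@@H:7]1[C:5](=O)[CH:8]=[C:2]1c1ccc(Cl)cc1`

Start at the reactant end of the path, with the ring closed, and ask what is actually drawn there. The ring holds four carbon atoms: C2, C8, C5 and C7. C5 is the carbonyl carbon. C7 carries the methoxy group and one hydrogen. C2 carries the chlorophenyl group and shares the ring's double bond with C8, which carries one hydrogen. Written out, with the reacting atoms labelled, the step is `CO[C@@H:7]1[C:5](=O)[CH:8]=[C:2]1c1ccc(Cl)cc1>>CO/[CH:7]=[C:2](/c1ccc(Cl)cc1)[CH:8]=[C:5]=O`.

As drawn, from left to right, this step is an electrocyclic ring opening of a cyclobutenone to a vinylketene.

What has to change can be read by laying the two sides next to each other. C5-C7 breaks, and the right-hand side has no four-membered ring. C5-C8 rises to a double bond, which leaves C5 with two double bonds, one to C8 and one to oxygen. C2-C7 rises to a double bond, and the methoxy group then stands on an open chain. C8-C2 drops to a single bond. That makes four bonds to keep an eye on, of which exactly one breaks and none forms.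

Drawn structures carry no energies, so what has to be known must be asked plainly. How high is the barrier? Where along the path does the transition state lie? Do the bonds change in one stage or in more than one? And how do the two ends of the path stand against each other in energy?

Any answer needs its terms fixed beforehand. Energies are given in electronic energy at B3LYP-D3(BJ)/def2-SVP in the gas phase, unless something else is named, and a barrier is counted from the minimum at the reactant end of the path. The bond orders are of Wiberg's kind, in the IAO basis. An energy without a geometry answers nothing, so each point of the path taken up here carries both.

The atoms to look at are C5 and C7, the two ends of the bond that breaks. In the calculation, at 1% of the stretch of the path in which the bonds change the electronic energy at B3LYP-D3(BJ)/def2-SVP in the gas phase is 13.8 kcal/mol above the minimum at the reactant end of the path, with C5-C7 at 1.67 Å (bond order 0.84).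

Next comes the top of the climb, the height that the first question asks for. Computed for this step is a barrier in electronic energy above the minimum at the reactant end of the path at B3LYP-D3(BJ)/def2-SVP in the gas phase that comes to 33.2 kcal/mol. Beside it stands a barrier in electronic energy above the minimum at the reactant end of the path at ωB97M-V/def2-TZVP//B3LYP-D3(BJ)/def2-SVP in the gas phase that comes to 37.3 kcal/mol.

Where on the path does that top stand? The transition state lies at 50% of the stretch of the path in which the bonds change, and judged by how far the bond changes have come, the transition state is central. What of the one bond that breaks? C5-C7 reaches half of its change at 45% of the stretch of the path in which the bonds change. And how many stages does the whole change take? Along the path the bonds change in one stage.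

The far side of the top remains to be inspected, and a sceptic looks at the same pair of atoms there. Once more C5 and C7 are the place to look: at 74% of the stretch of the path in which the bonds change the electronic energy at B3LYP-D3(BJ)/def2-SVP in the gas phase is 27.6 kcal/mol above the minimum at the reactant end of the path, with C5-C7 at 2.33 Å (bond order 0.18).

At 74% of that stretch the path is not yet at its end: the energy there lies 25.5 kcal/mol above the minimum at the product end of the path. The calculation gives a 2.1 kcal/mol reaction energy in electronic energy between the minima at the two ends of the path at B3LYP-D3(BJ)/def2-SVP in the gas phase.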